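The phenyl member: `c1ccc(-[n:2]2[n:1][cH:9][n:5][n:8]2)cc1>>c1ccc([N-:2][N+:1]#[CH:9])cc1.[N:5]#[N:8]`. The 3-pyridyl member: `c1cncc(-[n:2]2[n:1][cH:9][n:5][n:8]2)c1>>c1cncc([N-:2][N+:1]#[CH:9])c1.[N:5]#[N:8]`. The two reactions shown share their class: either one, taken from left to right as drawn, is a loss of dinitrogen from a 2-substituted tetrazole to a nitrile imine.

Both members start from the same five-membered ring, a tetrazole of one carbon and four nitrogen atoms, running N2, N1, C9, N5, N8 and closing back on N2, with a hydrogen on C9. On the left-hand side of each reaction stands this one ring compound; on the right-hand side stand two molecules, an open-chain nitrile imine and dinitrogen. Two ring bonds are gone on the right: C9-N5 breaks and N2-N8 breaks. N5 and N8 make up the dinitrogen molecule, with N5-N8 drawn as a triple bond. The chain C9, N1, N2 makes up the nitrile imine, with C9-N1 drawn as a triple bond, a formal positive charge on N1 and a formal negative charge on N2. The one group that is changed is the ring on N2: a phenyl ring in the phenyl member, a 3-pyridyl ring in the 3-pyridyl member. In the 3-pyridyl ring, a ring nitrogen stands in place of a ring carbon, one ring carbon away from the carbon bonded to N2. On both sides of each reaction the group sits directly on N2, an atom whose bond to N8 breaks.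

Neither the kind of energy nor the level changes: each number is an electronic reaction energy at B3LYP-D3(BJ)/def2-SVP; which member has the lower, that is the more negative, reaction energy is said only for differences above 1.0 kcal/mol; right-hand side less left-hand side, taken between the separate, relaxed molecules of the two sides: that is either member's reaction energy; in the solvent model no structure is relaxed again: reactants and products stand as optimised in the gas phase. The phenyl member has a reaction energy of 21.5 kcal/mol in the gas phase, the 3-pyridyl member one of 20.4 kcal/mol; the difference comes to 1.1 kcal/mol, and the lower value belongs to the 3-pyridyl member. Taken in a conductor-like polarizable continuum model of acetonitrile, the reaction energy is 22.3 kcal/mol in the phenyl member's case and 20.7 kcal/mol in the 3-pyridyl member's; the two differ by 1.6 kcal/mol, with the 3-pyridyl member the lower. Run the 3-pyridyl member's reaction forwards and the phenyl member's backwards, on paper: the energy of that exchange is the 3-pyridyl member's reaction energy less the phenyl member's. On going from the gas phase to the conductor-like model of acetonitrile the reaction energy of the phenyl member shifts by +0.8 kcal/mol, the one of the 3-pyridyl member by +0.3 kcal/mol: the difference goes from -1.1 kcal/mol to -1.6 kcal/mol, a change of 0.5 kcal/mol. From 46 reactions of this class 46 pairs were formed and counted: a pair's difference changes by a median of 0.6 kcal/mol, against 2.2 kcal/mol for a reaction energy alone, both as sizes; in eight pairs out of ten the change is 1.6 kcal/mol or less; a lower member is named in the gas phase in 29 pairs; in the conductor-like model of acetonitrile that member stays lower in 23, gives way in none, and the call is too close in 6; that count includes this pair. Looking ahead to the next pair of this class, the difference in the gas phase serves as the estimate in the conductor-like model of acetonitrile, to within 1.6 kcal/mol eight times out of ten; in 23 of the 29 ranked pairs the lower member stays the same; for a single reaction energy the median shift is 2.2 kcal/mol, two times the difference's 0.6 kcal/mol or more; the 1.6 kcal/mol reflects how the differences scatter, not how accurate the continuum model is. The rule, applied to this pair, misses by 0.5 kcal/mol, within the 1.6 kcal/mol allowed; in the gas phase as in the conductor-like model of acetonitrile, the lower reaction energy belongs to the 3-pyridyl member.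

How often such an estimate holds was counted on some computed cases of the class; for further cases it may hold less often.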